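`[F:4][C:7][F:3].CC(=O)OCC(C)(C)[C:1]#[CH:6]>>CC(=O)OCC(C)(C)[C:1]1=[CH:6][C:7]1([F:4])[F:3]`

`[F:4][C:7][F:3].CC(C)(c1cccc(F)c1)[C:1]#[CH:6]>>CC(C)(c1cccc(F)c1)[C:1]1=[CH:6][C:7]1([F:4])[F:3]`

The pair shown is made of two reactions of a single class: from left to right as drawn, an addition of a singlet carbene to an alkyne (a cyclopropene forms) each time.

The single change between the two structures is one group: the acetoxymethyl member carries an acetoxymethyl group where the 3-fluorophenyl member carries a 3-fluorophenyl group. The left-hand side of each reaction holds two separate molecules. One is difluorocarbene, whose carbon C7 bears F3 and F4. The other is a terminal alkyne with a triple bond between C1 and C6, where C6 is the end carbon and bears the hydrogen. The right-hand side of each reaction holds one molecule, a cyclopropene whose three-membered ring consists of C1, C6 and C7. Two bonds form, C7-C6 and C7-C1. C6-C1 is a triple bond on the left-hand side and a double bond on the right-hand side, and it is the ring's double bond. No pair of atoms bonded on the left-hand side ends up unbonded on the right-hand side. C1 is bonded on both sides to a carbon that bears two methyl groups, and the changed group stands on that carbon. The group is therefore further off from the atoms whose bonds change: that one carbon lies between it and C1. In the acetoxymethyl member its methylene carbon is the point of attachment, and in the 3-fluorophenyl member a ring carbon is.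

For both members the reaction energy is taken between the separate, relaxed molecules of the two sides, right-hand side less left-hand side; a difference of 1.0 kcal/mol or less is too close to call; above that, the lower reaction energy is the more negative or less positive one; the reaction energies compared are electronic ones, from the single level B3LYP-D3(BJ)/def2-SVP; the structures of reactants and products were optimised once, in the gas phase, and both media use them.

In the gas phase the reaction energy of the acetoxymethyl member is -59.6 kcal/mol and that of the 3-fluorophenyl member -57.8 kcal/mol, so that the acetoxymethyl member lies 1.8 kcal/mol lower.

For the reaction energy in a conductor-like polarizable continuum model of toluene the calculation returns -59.4 kcal/mol for the acetoxymethyl member and -57.8 kcal/mol for the 3-fluorophenyl member: the acetoxymethyl member is lower in reaction energy by 1.6 kcal/mol.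

Run the 3-fluorophenyl member's reaction forwards and the acetoxymethyl member's backwards, on paper: the energy of that exchange is the 3-fluorophenyl member's reaction energy less the acetoxymethyl member's.

On going from the gas phase to the conductor-like model of toluene the reaction energy of the acetoxymethyl member shifts by +0.2 kcal/mol, the one of the 3-fluorophenyl member by 0.0 kcal/mol; with its sign, the difference is +1.8 kcal/mol before and +1.6 kcal/mol after the change, 0.2 kcal/mol apart.

From 135 reactions of this class 177 pairs were formed and counted: one reaction energy shifts by 0.3 kcal/mol and a pair's difference by 0.2 kcal/mol (median sizes); in eight pairs out of ten the difference changes by 0.4 kcal/mol at most; a lower member can be named in the gas phase in 79 pairs: in the conductor-like model of toluene the same member is lower in 72, the other in none, and the call is too close in 7; that count includes this pair.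

For one more pair from the class, estimate the difference in the conductor-like model of toluene by the one in the gas phase; eight times out of ten the two lie within 0.4 kcal/mol; the lower member stays the lower in 72 of 79 pairs that can be ranked; the 0.2 kcal/mol of a difference compares with 0.3 kcal/mol for a reaction energy on its own: larger, though not double; the 0.4 kcal/mol reflects how the differences scatter, not how accurate the continuum model is.

The rule, applied to this pair, misses by 0.2 kcal/mol, within the 0.4 kcal/mol allowed; and the acetoxymethyl member keeps the lower reaction energy from the gas phase to the conductor-like model of toluene.

How often such an estimate holds was counted on some computed cases of the class; for further cases it may hold less often.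

On the same geometries the more reliable ωB97M-V/def2-TZVP gives gas-phase reaction energies of -51.7 kcal/mol for the acetoxymethyl member and -51.0 kcal/mol for the 3-fluorophenyl member. By those values the two reaction energies are too close to rank. In toluene, by the same solvent shifts as above, they become -51.5 kcal/mol for the acetoxymethyl member and -51.0 kcal/mol for the 3-fluorophenyl member, so there the two reaction energies are too close to rank.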